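Both channels begin at the same molecule, `C[C:9](C)=[C:1](C)[NH:7][CH:3]=O`, and both are rearrangements within it that give one molecule as product. In each, the reacting atoms form a ring of four atoms at the saddle point, and in each that ring holds the two alkene carbons C1 and C9 and the formyl carbon C3. In each, C1-C9 drops to a single bond between the reactant and the product. What the formyl group gives up, and where its carbon is attached in the product, is the point at which the two part.

Channel 1 is written `C[C:1](=[C:9](C)C)[NH:7][CH:3]=O>>[H]/[N:7]=[C:1](/C)[C:9](C)(C)[CH:3]=O`. C9-C3 forms and N7-C3 breaks: the whole formyl group stands on nitrogen in the reactant and on the dimethyl-substituted carbon C9 in the product. N7-C1 rises to a double bond, and the product `[H]/N=C(/C)C(C)(C)C=O` is an imine that carries an aldehyde group.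

Channel 2 is written `C[C:1](N[CH:3]=O)=[C:9](C)C>>C[C@@:1]1([CH:9](C)C)N[C:3]1=O`. Here the bond between nitrogen and the formyl carbon is kept. C3-H3 breaks, C9-H3 forms and C1-C3 forms. The formyl hydrogen stands on C9 in the product, which turns that carbon into the centre of an isopropyl group. The product `C[CH:9](C)[C@:1]1(C)N[C:3]1=O` contains a ring of three atoms made of C1, nitrogen and the carbonyl carbon C3.

Three questions are open. How long are the changing bonds at each saddle point? How far has each bond come there, and how evenly? How high is each barrier?

For channel 1 the optimised saddle point shows 2.12 Å for C9-C3 and 1.97 Å for N7-C3 at the transition state of channel 1. For channel 2 the corresponding geometry has 1.51 Å for C9-H3 and 1.61 Å for C1-C3 and 1.33 Å for C3-H3 at the transition state of channel 2.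

Lengths of bonds of different kinds are not readily set against each other, and bond orders give a common scale: the bond orders are of Wiberg's kind, in the IAO basis, at B3LYP-D3(BJ)/def2-SVP on the data set's geometries. For channel 1, on average the two forming and breaking bonds stand at 51% of their change in bond order at the transition state of channel 1. For channel 2, on average the three forming and breaking bonds stand at 51% of their change in bond order at the transition state of channel 2. On the position of the saddle points, the transition state is central in both channels.

An average says nothing about how the change is shared among the bonds. Of the formyl transfer, at the transition state of channel 1, C9-C3 is less advanced than N7-C3. In the other channel two comparisons can be made, each against the carbon-carbon bond that closes the small ring: C1-C3 is further along than C9-H3 at the transition state of channel 2, and at the transition state of channel 2, C3-H3 is less advanced than C1-C3. How the two bonds to H3 stand against each other is left open by the calculation. As to evenness overall, the synchronicity at the transition state of channel 2, 0.81, is larger than that at the transition state of channel 1, 0.66.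

Now the energies, with their convention stated once: barriers are counted from the reactant as the data set optimised it on its own; unless something else is named they are given in electronic energy, in the gas phase, at B3LYP-D3/TZVP. The energies are the RGD1 data set's own, at B3LYP-D3/TZVP; the set assigned each saddle point to its reaction with a trained classifier and reports no path followed from any of them at a DFT level; bond orders and charges are ours, at B3LYP-D3(BJ)/def2-SVP on the data set's geometries.

What does each product cost? In the calculation, the reaction energy in electronic energy at B3LYP-D3/TZVP in the gas phase (between the molecules of the two sides, each as the data set optimised it on its own) on channel 2, 26.7 kcal/mol, is higher than that on channel 1, 10.9 kcal/mol.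

How high are the two barriers? The computed values say that from channel 1 to channel 2 the barrier in electronic energy at B3LYP-D3/TZVP in the gas phase (above the reactant as the data set optimised it on its own) goes up by 31.8 kcal/mol, from 65.7 kcal/mol to 97.5 kcal/mol. What this shows is a statement about two computed saddle points of one reactant, and within that scope channel 1 has the lower barrier of the two channels told here.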